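`[CuH:1]<-1<-2(<-[P](c3c(cccc3)[P]1(C)C)(C)C)<-[CH:4](=[CH2:3]2)Cn1c(=O)c(N/N=C/c2ccc(cc2)N(C)C)nc2ccccc12`

The organic partner is an allyl group on a ring nitrogen, and copper holds it side-on through C3 and C4 of its double bond: `[CuH:1]<-1<-2(<-[P](c3c(cccc3)[P]1(C)C)(C)C)<-[CH:4](=[CH2:3]2)Cn1c(=O)c(N/N=C/c2ccc(cc2)N(C)C)nc2ccccc12>>[Cu:1]<-1([CH2:3][CH2:4]Cn2c(=O)c(nc3c2cccc3)N/N=C/c2ccc(cc2)N(C)C)<-[P](C)(C)c2ccccc2[P]1(C)C`. That nitrogen belongs to a fused ring system with a carbonyl group in the ring, and the same ring system carries a hydrazone ending in a dimethylaminophenyl group. Copper also holds the hydride H1. The ligands on Cu1 at the start include bis(dimethylphosphino)benzene. Both phosphorus atoms sit on copper, closing a chelate ring through the benzene ring. C3 is the terminal methylene carbon of the alkene, and C4 is the inner carbon, bonded to the methylene group on the ring nitrogen.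

The drawing shows an insertion of an alkene into a copper-hydrogen bond that leaves copper on the end carbon. As drawn, C4-H1 forms while Cu1-H1 and Cu1-C4 break. In the final form, Cu1-C3 is the bond to an alkyl group, C4 is a methylene carbon, and the chelate stays on copper. This is one step of the cycle, from a complex taken as formed.

The drawing leaves some matters open. Was the direction of addition left to the calculation? The direction of addition was set by the drawing and not found by the calculation, and the direction with Cu1 on C4 is not told here. Did another part of the molecule enter the search? No other reactive group of the molecule was examined. Which spin state applies along the step? The complex was treated as a singlet at all three points.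

The energies and geometries are those of OrbMol v2, which is a neural network potential; it was trained to reproduce ωB97M-V/def2-TZVPD, and a small network, taught at that level on copper hydride insertions that leave copper on the inner carbon and on like steps at other metals, but on none that leave copper on the end carbon, corrected both geometries and energies. The account of the shape begins with the hydride on copper. Cu1-H1 runs from 1.58 Å in the starting form to 1.62 Å at the top of the barrier. The next pair of values concerns the metal and the inner alkene carbon. In the starting form Cu1-C4 is 2.15 Å, at the top of the barrier 2.09 Å. The alkene bond itself also takes part in the motion. C4-C3 is 1.36 Å in the starting form and 1.42 Å at the top of the barrier. The incoming hydrogen has its own value at the saddle point. C4-H1 measures 1.64 Å at the top of the barrier. Bond lengths at the end are not given, as too few were checked.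

The energies complete the walk along the step. The zero is the starting form, in gas-phase electronic energy. The path from the side-on complex to the alkyl copper form crosses a saddle point 9.8 kcal/mol above the start. A single initial conformer stands behind the barrier. The second minimum sits 15.6 kcal/mol below the first. Zero-point energy is left out of the electronic energies, while a hydrogen moves in this step.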